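`[H]/N=[CH:3]/[C:9](=C)[C:2](C)=O`

Two bonds have to break and one has to form. C3-H3 breaks, C2-C9 breaks, and C2-H3 forms. The reactant is `[H]/N=[CH:3]/[C:9](=C)[C:2](C)=O`, and the whole change is `[H]/N=[CH:3]/[C:9](=C)[C:2](C)=O>>C[CH:2]=O.C=[C:9]=[C:3]=N`.

What do the drawn structures say about these atoms? C3 is the imine carbon and carries H3. C9 is the carbon next to it, which also bears the methylene end and the acetyl group. C2 is the carbonyl carbon of that acetyl group. H3 leaves C3 and ends on C2, so the acetyl group departs as the aldehyde `C[CH:2]=O`. What remains is the chain `C=[C:9]=[C:3]=N`, in which C9 and C3 are drawn with a double bond between them. The reacting atoms C2, C9, C3 and H3 form a ring of four atoms at the transition state.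

Three questions are open. Where on the path does the transition state lie? Does the hydrogen move while the carbon-carbon bond opens, or do these changes come one after the other? And how high is the barrier?

Two conventions are needed for what comes next. For the energies, barriers are counted from the minimum at the reactant end of the path; unless something else is named they are given in electronic energy, in the gas phase, at B3LYP-D3(BJ)/def2-SVP. For the bonds, bond orders are Wiberg bond orders in the IAO basis.

Where do the atoms stand at the reactant end of the stretch? The things to look at are the distance from H3 to C2 and the two bonds that are still to open: at 2% of the stretch of the path in which the bonds change the electronic energy at B3LYP-D3(BJ)/def2-SVP in the gas phase is 33.1 kcal/mol above the minimum at the reactant end of the path, with C2-H3 at 1.97 Å (bond order 0.02), C3-H3 at 1.14 Å (0.86), C2-C9 at 1.54 Å (0.93).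

Where is the transition state? According to the calculation, the transition state lies at 27% of the stretch of the path in which the bonds change.

What does the molecule look like there? The position of H3 between its two carbon atoms is the thing to check, and beside it the length of the bond from C2 to C9: at 27% of the stretch of the path in which the bonds change the electronic energy at B3LYP-D3(BJ)/def2-SVP in the gas phase is 81.8 kcal/mol above the minimum at the reactant end of the path, with C2-H3 at 1.29 Å (bond order 0.60), C3-H3 at 1.89 Å (0.17), C2-C9 at 1.56 Å (0.86).

Do the hydrogen transfer and the opening of the carbon-carbon bond go side by side? On the sequence, along the path C2-H3 changes before C2-C9, and along the path C3-H3 changes before C2-C9.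

How many stages does this sequence make? In the computed profile, the path runs in one stage.

How high is the barrier? The top of the path corresponds to a barrier in electronic energy above the minimum at the reactant end of the path at B3LYP-D3(BJ)/def2-SVP in the gas phase that comes to 81.8 kcal/mol. A single-point energy on the same geometries yields a barrier in electronic energy above the minimum at the reactant end of the path at ωB97M-V/def2-TZVP//B3LYP-D3(BJ)/def2-SVP in the gas phase that comes to 87.9 kcal/mol.

What is left to look at near the product end? H3 now belongs to the aldehyde, and the open matter is the gap between C2 and C9: at 99% of the stretch of the path in which the bonds change the electronic energy at B3LYP-D3(BJ)/def2-SVP in the gas phase is 54.8 kcal/mol above the minimum at the reactant end of the path, with C2-H3 at 1.13 Å (bond order 0.89), C3-H3 at 2.71 Å (0.00), C2-C9 at 2.25 Å (0.16).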